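A single hydrogen on one carbon and an oxazole ring on the other are all that sits on the reacting atoms of `[CH:7]#[N+:4][O-:9].c1coc([C:6]#[N:8])n1>>c1coc(-[c:6]2[o:9][n:4][cH:7][n:8]2)n1`. As drawn, from left to right, this step is a 1,3-dipolar cycloaddition of a nitrile oxide to a nitrile.

The nitrile oxide `[CH:7]#[N+:4][O-:9]` is a chain of three heavy atoms: C7 carries one hydrogen and a triple bond to N4, N4 carries the formal positive charge, and O9, singly bonded to N4, carries the formal negative charge. Neither N4 nor O9 bears any other group. The nitrile `c1coc([C:6]#[N:8])n1` has its cyano group, C6 triple-bonded to N8, on the oxazole ring. The ring carbon that holds C6 stands between the ring oxygen and the ring nitrogen, which puts both of these ring atoms two bonds away from the cyano carbon. N8 carries no substituent beyond its triple bond. No bond of the oxazole ring stands among those that change.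

Two bonds must form. C7-N8 joins the hydrogen-bearing carbon of the nitrile oxide to the cyano nitrogen, and O9-C6 joins the oxygen of the nitrile oxide to the cyano carbon. Each end of the one molecule thus meets an end of the other: carbon to nitrogen, oxygen to carbon. C7-N4 and N8-C6, both drawn as triple bonds in the reactants, stand as bonds of the new ring in the product. The product `c1coc(-[c:6]2[o:9][n:4][cH:7][n:8]2)n1` has a new five-membered ring of C6, O9, N4, C7 and N8; C7 bears its hydrogen, C6 bears the oxazole ring, and the formal charges on N4 and O9 are gone.

Both barriers are electronic energies in the gas phase, counted from the separated molecules, on geometries from B3LYP-D3(BJ)/def2-SVP. This step's barrier reads 12.6 kcal/mol at B3LYP-D3(BJ)/def2-SVP and 15.9 kcal/mol at ωB97M-V/def2-TZVP, a move by +3.3 kcal/mol. Eight of ten of the 63 steps of its class computed alike show a move between +3.1 kcal/mol and +4.5 kcal/mol, with a median of +3.8 kcal/mol: this step lies inside that span. For a next step of this class computed alike: add the class's median to the barrier at B3LYP-D3(BJ)/def2-SVP and allow for 0.7 kcal/mol: in eight of ten or more of these steps the sum lay that near the barrier at ωB97M-V/def2-TZVP. For this step too the sum came within the allowance: 16.4 kcal/mol, 0.5 kcal/mol from its barrier at ωB97M-V/def2-TZVP; taken as it is, the barrier at B3LYP-D3(BJ)/def2-SVP misses that at ωB97M-V/def2-TZVP by 3.3 kcal/mol; this step is one of the 63 steps counted.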